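`CC/[CH:7]=[CH:3]/[CH+][C:2](C(C)(C)C)=[CH2:6]`

Start with the two ends of the chain. C7 carries an ethyl group and one hydrogen, and it is double-bonded to C3. C6 is a methylene end, double-bonded to C2, and C2 carries a tert-butyl group. One carbon stands between C3 and C2, and that carbon bears the positive charge as drawn. The reaction as drawn is `CC/[CH:7]=[CH:3]/[CH+][C:2](C(C)(C)C)=[CH2:6]>>CC[C@@H:7]1[CH2:6][C+:2](C(C)(C)C)C=[CH:3]1`.

Which bonds change in the drawing? C6-C7 forms, joining the ethyl-bearing carbon to the methylene end. C6-C2 drops to a single bond, C3-C7 drops to a single bond, and the bond from C3 to the carbon between C3 and C2 rises to a double bond. The product holds a five-membered ring, with the positive charge now drawn on C2, next to the tert-butyl group's quaternary carbon.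

As drawn, from left to right, this step is a 4 pi electrocyclic ring closure of a pentadienyl cation.

What stands open is the height of the climb to the saddle point, and what becomes of that height when the calculation is done in other ways. How high is it, then? Any energy needs its convention first: the level is ωB97M-V/def2-TZVP//B3LYP-D3(BJ)/def2-SVP in the gas phase and the energies are given in electronic energy, unless something else is named; a barrier is counted from the reactant at its lowest located minimum. For this closure, the calculation finds a 6.1 kcal/mol barrier in electronic energy above the reactant at its lowest located minimum at ωB97M-V/def2-TZVP//B3LYP-D3(BJ)/def2-SVP in the gas phase.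

What happens to that figure when the structures stay as they are and only the method of the energy changes? With the saddle point and the minima on both sides kept as optimised at B3LYP-D3(BJ)/def2-SVP, the barrier in electronic energy above the reactant at its lowest located minimum in the gas phase comes to 7.9 kcal/mol at B3LYP-D3(BJ)/def2-SVP, 6.2 kcal/mol at PBE0-D3(BJ)/def2-SVP, 6.0 kcal/mol at PBE0-D3(BJ)/def2-TZVP, 6.8 kcal/mol at ωB97X-D/6-311+G(d,p) and 6.1 kcal/mol at ωB97M-V/def2-TZVP.

How does each of these stand against the method that produced the geometries? Taken one at a time, set against B3LYP-D3(BJ)/def2-SVP, PBE0-D3(BJ)/def2-SVP//B3LYP-D3(BJ)/def2-SVP lowers the barrier, counted from the reactant at its lowest located minimum, by 1.7 kcal/mol, both in electronic energy in the gas phase. Next, set against B3LYP-D3(BJ)/def2-SVP, PBE0-D3(BJ)/def2-TZVP//B3LYP-D3(BJ)/def2-SVP lowers the barrier, counted from the reactant at its lowest located minimum, by 1.9 kcal/mol, both in electronic energy in the gas phase. And for the remaining comparison, set against B3LYP-D3(BJ)/def2-SVP, ωB97X-D/6-311+G(d,p)//B3LYP-D3(BJ)/def2-SVP lowers the barrier, counted from the reactant at its lowest located minimum, by 1.1 kcal/mol, both in electronic energy in the gas phase.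

Does a surrounding continuum move the barrier of this cation? Taking the polar solvent first, going from the gas phase to a conductor-like polarizable continuum model of acetonitrile at B3LYP-D3(BJ)/def2-SVP, in electronic energy, moves the barrier, counted from the reactant at its lowest located minimum, by 0.8 kcal/mol, which counts as about the same. In turn, going from the gas phase to a conductor-like polarizable continuum model of toluene at B3LYP-D3(BJ)/def2-SVP, in electronic energy, moves the barrier, counted from the reactant at its lowest located minimum, by 0.5 kcal/mol, which counts as about the same. Finally, going from the gas phase to the SMD (solvation model based on density) continuum model of toluene at B3LYP-D3(BJ)/def2-SVP, in electronic energy, moves the barrier, counted from the reactant at its lowest located minimum, by 0.7 kcal/mol, which counts as about the same.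

Where does the step lead once the ring has closed? The closure has a -24.3 kcal/mol reaction energy in electronic energy between the minima at the two ends of the path at B3LYP-D3(BJ)/def2-SVP in the gas phase. It has a -28.7 kcal/mol reaction energy in electronic energy between the minima at the two ends of the path at ωB97M-V/def2-TZVP//B3LYP-D3(BJ)/def2-SVP in the gas phase.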